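How high is the barrier of `O=c1cc2C[N:5](Cc3ccc(cc3)OC)CCn2cc1O.C[CH2:7][Br:2]>>COc1ccc(C[N@+:5]2([CH2:7]C)CCn3cc(O)c(=O)cc3C2)cc1.[Br-:2]`, and how long are N5-C7 and C7-Br2 in the transition structure?

The forecaster could see the structures, the bonds that change, the level and the medium, but it could see no number of the calculation. In the substrate N5 is bonded to three carbons, and in the bromoethane C7 is bonded to a methyl carbon and to Br2. N5-C7 forms and C7-Br2 breaks, which leaves a positive charge on N5 and Br2 as bromide. In kind, the step is an SN2 attack on an alkyl halide by a tertiary amine.

The forecaster reasoned that charge would build up strongly between two neutral molecules. It expected little beyond the molecules themselves to stabilise that charge. The forecaster judged N5 to be hindered, and it expected this and the methyl group on C7 to raise the barrier above that of a simple methyl transfer. The forecaster thought the nearby electron-poor ring system would slightly weaken N5 as a nucleophile. Against this, the large polar substrate should help to stabilise the separating charge. Attractive contacts between the two molecules should also lower the barrier. The forecaster weighed these effects against one another to reach its estimate.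

For the geometry, the forecaster reasoned that bromide would have to leave to a large extent at the transition state. It expected C7-Br2 to be strongly stretched there. It thought the hindrance at N5 would keep N5-C7 somewhat long, with the new bond well formed even so.

Behind both energies and geometries stands OrbMol v2, which is a neural network potential. For the energies, the measure is gas-phase electronic energy, from the separate molecules, unless noted. The computation gives a barrier of 27.7 kcal/mol. The blind forecast of 20.0 kcal/mol for the barrier came out 7.7 kcal/mol too low. The path was traced from one starting conformer.

The geometry comes next. The charges and the Wiberg bond orders were computed with GFN2-xTB. The breaking bond is the first question, and the reactant bromoethane has C7-Br2 of length 1.96 Å at the reactant end. Next comes a bond order of 0.52 for C7-Br2 at the saddle point, with a C7-Br2 length of 2.54 Å at the saddle. The guess of 2.50 Å for C7-Br2 lay 0.04 Å too short.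

Now the new bond. The product has N5-C7 measuring 1.52 Å at the product end. Beside that stands a bond order of 0.36 for N5-C7 at the saddle point, with N5-C7 at 1.96 Å at the saddle. The forecast of 2.10 Å for N5-C7 lay 0.14 Å too long. The potential mimics ωB97M-V with def2-TZVPD.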